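In the reaction as drawn, `O=[C:4]=[CH:2]Cl.FC(F)(F)[CH:1]=[O:6]>>O=[C:4]1[C@H:2](Cl)[C@@H:1](C(F)(F)F)[O:6]1`, the groups at the reacting atoms can be read off directly. C2 bears a chlorine atom and one hydrogen, and C1 bears a trifluoromethyl group and one hydrogen. C4 carries no substituent beyond the terminal oxygen of the ketene, and O6 is the carbonyl oxygen of the aldehyde, bonded to C1 alone. As drawn, from left to right, this step is a [2+2] cycloaddition of a ketene with a carbonyl compound to a beta-lactone.

The ketene partner is chloroketene, `O=[C:4]=[CH:2]Cl`, in which C4 stands between C2 and the unlabelled oxygen, joined to each by a double bond. The carbonyl partner is trifluoroacetaldehyde, `[O:6]=[CH:1]C(F)(F)F`, in which C1 is doubly bonded to O6. The product, `O=[C:4]1[O:6][C@H:1](C(F)(F)F)[C@H:2]1Cl`, is a four-membered ring of three carbons and one oxygen. Going round that ring from C4, one meets C2, then C1, then O6, and O6 closes back on C4.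

Two bonds form in this step. C2-C1 forms between the chlorine-bearing carbon of the ketene and the carbonyl carbon of the aldehyde. C4-O6 forms between the carbon that bears the terminal oxygen and the aldehyde oxygen. C2-C4 drops to a single bond, and C1-O6 drops to a single bond. The terminal oxygen stays doubly bonded to C4, which is a carbonyl carbon in the product as well, now bonded to the ring oxygen O6.

As drawn, every atom of the two reactants is found in the product, and the two changes of order take place in bonds that remain. The substituents stay on their carbons: chlorine and hydrogen on C2, the trifluoromethyl group and hydrogen on C1. The chlorine and the trifluoromethyl group therefore stand on neighbouring ring carbons. C2 and C1 are both drawn with a defined configuration in the product, and neither carbon is a stereocentre in the reactants.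

The drawn structures give the two ends of the step. How far each new bond has come at the saddle point is a question for the calculation, which followed the path from that saddle point down to both ends.

Counted from the complex of the two partners, the energies are electronic, at B3LYP-D3(BJ)/def2-SVP in the gas phase; how far a bond has come is measured by the share made of its change in Wiberg bond order from end to end of the path. 17.0 kcal/mol up to the saddle point, -37.3 kcal/mol from end to end of the path. The saddle point in numbers: C2-C1 2.16 Å (bond order 0.34) and C4-O6 2.00 Å (bond order 0.28). There the two forming bonds have come 31% of their way on the mean; in its class, 342 steps computed alike, the median is 34% and eight of ten lie between 29% and 41%: this step lies inside that span. Of these steps the half with a reaction energy of -30.7 kcal/mol or under has its saddle points at a median of 32%, the other half at 36%: 4 points apart, the more downhill half the less far along, but step by step the tie is weak (a correlation of +0.33 between reaction energy and progress; under +0.50): in this class the two halves do not part clearly; this step is of the more downhill half. Three classes computed alike, in the order of their median reaction energies, each with that median and with the median of how far the bonds have come at its saddle points: 57 steps of the kind a 1,3-dipolar cycloaddition of an azomethine imine to an alkyne: -58.7 kcal/mol, 24%; this step's own class, 342 steps: -30.7 kcal/mol, 34%; 90 steps of the kind a retro-Diels-Alder loss of an alkyne from a 7-oxanorbornadiene to a furan: +11.2 kcal/mol, 60%. A next step of this step's class has 7 points to allow for around the class's median: eight of ten or more of its steps keep within that.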